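`C[c:7]1[n:1][n:9][n:2](-c2ccc(-c3cccc(F)c3)cc2)[n:5]1`

What sits on the reacting atoms? In the five-membered ring, C7 carries a methyl group and N2 carries a phenyl ring. The para position of that phenyl ring holds a second phenyl ring, which has a fluorine atom at its meta position. N1, N9 and N5 carry no substituent.

The reaction as drawn is `C[c:7]1[n:1][n:9][n:2](-c2ccc(-c3cccc(F)c3)cc2)[n:5]1>>C[C:7]#[N+:5][N-:2]c1ccc(-c2cccc(F)c2)cc1.[N:1]#[N:9]`.

As drawn, from left to right, this step is a loss of dinitrogen from a 2,5-disubstituted tetrazole to a nitrile imine.

How is the ring put together? Read round from C7, it runs C7, N1, N9, N2, N5 and back to C7: one carbon and four nitrogens. C7 has N1 and N5 as its ring neighbours, and N2 has N9 and N5. N5 is therefore the ring atom bonded to both substituted atoms, while N1 and N9 form the unsubstituted pair bonded to each other.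

Which bonds break? Two do: C7-N1 and N2-N9. These are the two ring bonds that tie the N1 and N9 pair to the rest of the ring, so the ring opens and that pair leaves as a separate molecule. The bonds to the methyl group and to the aryl group stay in place.

What is new in the products? C7, N5 and N2 remain as an open chain with N5 in the middle. C7-N5 is drawn as a triple bond, N5 bears a formal positive charge, and N2, still holding the aryl group, bears a formal negative charge. N1 and N9, now free of the ring, are joined by the triple bond of dinitrogen.

Gas phase, electronic energies, barriers from the reactant at its lowest located minimum; the geometries come from B3LYP-D3(BJ)/def2-SVP.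

At M06-2X/def2-TZVP this step's barrier is 45.1 kcal/mol, at ωB97M-V/def2-TZVP 46.5 kcal/mol: a move by +1.4 kcal/mol.

Over 125 steps of the class, computed alike, that change has a median of +1.2 kcal/mol; its middle eight tenths run from +0.7 kcal/mol to +1.9 kcal/mol: this step lies inside that span.

A next step of this class computed alike: its barrier at M06-2X/def2-TZVP plus the class's median, give or take 0.7 kcal/mol, is what to expect at ωB97M-V/def2-TZVP: it held in eight of ten or more of these steps.

Held against this step: the sum, 46.3 kcal/mol, lies 0.2 kcal/mol from the barrier at ωB97M-V/def2-TZVP, 46.5 kcal/mol: inside the allowance.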